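`CC[C:4](=[O:6])/[C:2](Cl)=[C:5](/C)[O:7][Si:3](C)(C)C`

O6-Si3 forms and O7-Si3 breaks: the trimethylsilyl group leaves O7 and ends up on O6. The rest of the chain has to rearrange to suit. C4-C2 rises to a double bond and C5-O7 rises to a double bond, and O6-C4 and C2-C5 each drop to a single bond. The chlorine stays on C2, the ethyl group stays on C4 and the methyl group stays on C5, so `CCC(=O)/C(Cl)=C(/C)O[Si](C)(C)C` becomes `CC/C(O[Si](C)(C)C)=C(\Cl)C(C)=O`. As a chemist planning around this silyl shift, I want one thing from the calculation: how high is the pass between these two structures? But one saddle point can be quoted as several numbers, all of them correct. Which kind of energy is being quoted, and where does the count start?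

Start with the plainest convention: what follows is electronic energy at ωB97M-V/def2-TZVP on geometries from B3LYP-D3(BJ)/def2-SVP in the gas phase wherever nothing else is named, with each barrier counted from the reactant at its lowest located minimum. The calculation gives the silyl shift a barrier of 9.9 kcal/mol in electronic energy above the reactant at its lowest located minimum at ωB97M-V/def2-TZVP//B3LYP-D3(BJ)/def2-SVP in the gas phase.

Now take the kinds of energy one at a time. With zero-point energy in the count, the computed step has a barrier of 10.2 kcal/mol in electronic energy with zero-point energy above the reactant at its lowest located minimum at ωB97M-V/def2-TZVP//B3LYP-D3(BJ)/def2-SVP in the gas phase. Going from electronic energy to electronic energy with zero-point energy at B3LYP-D3(BJ)/def2-SVP in the gas phase moves the barrier, counted from the reactant at its lowest located minimum, by 0.2 kcal/mol, which counts as about the same.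

Next comes enthalpy. The enthalpy of activation is the heat needed at constant pressure to take a mole of reactant up to the saddle point. For this silyl shift the figure is a barrier of 9.3 kcal/mol in enthalpy above the reactant at its lowest located minimum at ωB97M-V/def2-TZVP//B3LYP-D3(BJ)/def2-SVP in the gas phase. Going from electronic energy to enthalpy at B3LYP-D3(BJ)/def2-SVP in the gas phase moves the barrier, counted from the reactant at its lowest located minimum, by 0.6 kcal/mol, which counts as about the same.

One further kind of energy remains. The harmonic treatment leaves the step with a barrier of 12.4 kcal/mol in free energy (harmonic, 1 atm) above the reactant at its lowest located minimum at ωB97M-V/def2-TZVP//B3LYP-D3(BJ)/def2-SVP in the gas phase. Going from electronic energy to free energy (harmonic, 1 atm) at B3LYP-D3(BJ)/def2-SVP in the gas phase raises the barrier, counted from the reactant at its lowest located minimum, by 2.4 kcal/mol.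

What about the low modes? Treated after Grimme, they give the step a barrier of 11.4 kcal/mol in free energy (low modes after Grimme, 1 atm) above the reactant at its lowest located minimum at ωB97M-V/def2-TZVP//B3LYP-D3(BJ)/def2-SVP in the gas phase. Going from electronic energy to free energy (low modes after Grimme, 1 atm) at B3LYP-D3(BJ)/def2-SVP in the gas phase raises the barrier, counted from the reactant at its lowest located minimum, by 1.4 kcal/mol.

The standard state is the last setting to change. The harmonic treatment then comes to a barrier of 12.4 kcal/mol in free energy (harmonic, 1 M) above the reactant at its lowest located minimum at ωB97M-V/def2-TZVP//B3LYP-D3(BJ)/def2-SVP in the gas phase. With the low modes after Grimme, the figure is a barrier of 11.4 kcal/mol in free energy (low modes after Grimme, 1 M) above the reactant at its lowest located minimum at ωB97M-V/def2-TZVP//B3LYP-D3(BJ)/def2-SVP in the gas phase.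

That leaves the starting point. Only one molecule takes part in this step, so there is no complex of two partners to count from. One zero is the one used so far; the other is the minimum at the end of the path itself. The silyl shift then has a barrier of 9.9 kcal/mol in electronic energy above the minimum at the reactant end of the path at ωB97M-V/def2-TZVP//B3LYP-D3(BJ)/def2-SVP in the gas phase.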